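Problem. A methyl ester gives up formaldehyde in a single step: `O=[C:7](CCO)[O:6][CH3:3]>>[O:6]=[CH2:3].O=[CH:7]CCO`. How high is the barrier above the reactant, and which of O6-C7 and C7-H3 is further along at the transition state? The convention for the answer comes next.

The saddle point and the energies at ωB97X-D3/def2-TZVP are those of the data set of Grambow, Pattanaik and Green: electronic energies in the gas phase, each side as the set optimised it, the molecules of a side together as one complex. The set checked that the motion of the imaginary mode fits the bonds that change and reports no path followed down from the saddle point. Bond orders (Wiberg, IAO basis) and IAO charges are ours, at B3LYP-D3(BJ)/def2-SVP on the set's geometries, as is any energy named at that level.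

Solution. Read the structures. In the reactant `[CH3:3][O:6][C:7](=O)CCO` the methyl carbon C3 carries H3 and is tied through O6 to the ester carbon C7. In the products, `[CH2:3]=[O:6]` and `O=[CH:7]CCO`, the former H3 sits on C7. So C3-H3 breaks, O6-C7 breaks and C7-H3 forms, while C3-O6 rises to a double bond. The four reacting atoms C3, H3, C7 and O6 make a ring of four at the transition state.

How high should such a step sit? The forecaster reasoned that handing a hydrogen across a ring of four atoms forces badly bent bonds. It reasoned that the ester carbon would have to twist to take up the hydrogen, and that the gas phase would offer almost no help to any charge that builds up. The forecaster assumed that the hydroxyethyl chain on C7 should matter little to the reacting core. It thought the two sides would weigh about equal in energy, so that the barrier should be set by the ring alone. For the geometry, the forecaster pictured the hydrogen roughly in the middle of its transfer, and it expected O6-C7 to be largely broken.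

For the climb the calculation gives a barrier above the reactant that comes to 83.2 kcal/mol. On the barrier: the blind forecast of 73.0 kcal/mol for the barrier was 10.2 kcal/mol too low. For the balance of the two sides the calculation gives a 33.0 kcal/mol reaction energy. At this level the step is more uphill than the forecaster's guess of two sides about equal in energy. The way back has a reverse barrier above the products' complex that comes to 50.3 kcal/mol.

Now the ring itself. The calculation gives C7-H3 at 1.34 Å and C3-H3 at 1.39 Å and O6-C7 at 1.88 Å at the transition state. On the bond from the methyl carbon to the hydrogen: the forecast of 1.35 Å for C3-H3 was 0.04 Å too short, which counts as a hit. On the ester bond: the forecast of 1.90 Å for O6-C7 was 0.02 Å too long, which counts as a hit.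

How far has each bond come? By the calculated bond orders, O6-C7 stands at 69% of its change in bond order, and C7-H3 stands at 48% of its change in bond order. On these two bonds: at the transition state, O6-C7 is further along than C7-H3.

In short: a barrier of 83.2 kcal/mol above the reactant at ωB97X-D3/def2-TZVP; O6-C7 further along than C7-H3 at the transition state.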